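Read `C[N+:8](=[CH2:5])[CH-:4]/[CH:2]=[C:1](/c1ccccc1F)[CH3:7]>>C[N:8]([CH3:5])/[CH:4]=[CH:2]\[C:1](c1ccccc1F)=[CH2:7]` from the groups around the reacting atoms: the methyl carbon C7 sits on C1, which also carries an ortho-fluorophenyl group, and the methylene carbon C5 sits on N8, which also carries a methyl group. The step drawn here, read from left to right, is a [1,6] shift of hydrogen from a methyl group, cis to the dipole on the far carbon of the vinyl group, to the methylene end of a vinyl azomethine ylide, giving an N-methyl-1-aminodiene. The reactant `[CH2:5]=[N+:8](C)[CH-:4]/[CH:2]=[C:1](\[CH3:7])c1ccccc1F` is a six-atom chain running from C7 through C1, C2, C4 and N8 to C5. N8 carries the formal positive charge and is double-bonded to C5. C4, a carbon with one hydrogen, carries the formal negative charge and is singly bonded to N8 and to C2. C2 is double-bonded to C1. H7 is one of the three hydrogens on C7. In the step, the H7-C7 bond breaks and the H7-C5 bond forms. C7-C1 rises to a double bond, and C1-C2 drops to a single bond. C2-C4 rises to a double bond, and N8-C5 drops to a single bond. In the diene `[CH2:7]=[C:1](/[CH:2]=[CH:4]\[N:8](C)[CH3:5])c1ccccc1F`, C5 is a methyl group on a neutral N8, and C7 is a methylene end on C1. In the steps of this class one molecule passes through the saddle point; either barrier is a height above the reactant at its lowest located minimum; energies, harmonic frequencies and geometries are from B3LYP-D3(BJ)/def2-SVP, gas phase. Zero-point energy is what a molecule's vibrations keep at absolute zero; a barrier takes in its change from starting point to saddle point. This step's correction, -1.9 kcal/mol, is the barrier with zero-point energy, 5.4 kcal/mol, less the electronic barrier, 7.3 kcal/mol. A median correction of -1.6 kcal/mol comes from 127 counted steps of the class; the range -2.1 kcal/mol to -1.2 kcal/mol covers four of five; the step told here lies inside that range. Expect a further step's barrier with zero-point energy to be its electronic barrier less 1.6 kcal/mol, with a margin of 0.5 kcal/mol, as in at least four of five counted steps of the class. The rule's answer for this step is 5.7 kcal/mol, the calculated barrier 5.4 kcal/mol; they part by 0.3 kcal/mol: inside the margin.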